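`CO[C:5]1=[C:9](C)[CH2:8][S:2](=O)(=O)[CH2:3]1>>CO[C:5]([C:9](C)=[CH2:8])=[CH2:3].O=[S:2]=O`

`CC(=O)N(C)[C:5]1=[C:9](C)[CH2:8][S:2](=O)(=O)[CH2:3]1>>CC(=O)N(C)[C:5]([C:9](C)=[CH2:8])=[CH2:3].O=[S:2]=O`

As drawn, from left to right, either reaction is a cheletropic loss of sulfur dioxide from a 3-sulfolene to a diene.

The methoxy member and the acetyl(methyl)amino member share one skeleton. Each reactant is a five-membered ring of four carbons and one sulfur, with two oxygens on the sulfur and a methyl group on a ring carbon. In the labels of the drawing, S2 stands between the methylene carbons C8 and C3, and the ring double bond joins C5 to C9, which bears the methyl group. The same bonds change in both members. C8-S2 and C3-S2 break, and no new bond forms. C8-C9 rises to a double bond, C5-C3 rises to a double bond, and C9-C5 drops to a single bond. The one group that differs sits on C5: the methoxy member carries a methoxy group there, attached through its oxygen, and the acetyl(methyl)amino member carries a nitrogen bearing a methyl group and an acetyl group. C5 stays bonded to both of its ring neighbours and stands next to C3, which loses its bond to S2. Each reaction gives two products: sulfur dioxide, holding S2 and its two oxygens, and an open-chain diene with the carbon chain C8, C9, C5, C3, the methyl group on C9 and the varied group on C5.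

Gaps of 1.0 kcal/mol or less are left uncalled; both members' barriers are counted from the reactant at its lowest located minimum; every barrier below is an electronic energy at B3LYP-D3(BJ)/def2-SVP; each structure is the one optimised in the gas phase, and the solvent model is laid on it by a single point.

In the gas phase the barrier is 17.9 kcal/mol for the methoxy member and 22.8 kcal/mol for the acetyl(methyl)amino member: the two lie 4.9 kcal/mol apart, and the methoxy member has the lower barrier.

The methoxy member's barrier stands at 18.1 kcal/mol and the acetyl(methyl)amino member's at 23.5 kcal/mol in a conductor-like polarizable continuum model of toluene; the gap is 5.4 kcal/mol, and the lower barrier is the methoxy member's.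

Set against the gas phase, the conductor-like model of toluene moves the methoxy member's barrier by +0.2 kcal/mol and the acetyl(methyl)amino member's by +0.7 kcal/mol; the gap, the acetyl(methyl)amino member's barrier less the methoxy member's, goes from +4.9 kcal/mol to +5.4 kcal/mol: a move of 0.5 kcal/mol.

Over 397 counted pairs, made of 293 reactions of this class, the median size of a barrier's move is 0.6 kcal/mol, that of a gap's move 0.4 kcal/mol; 0.8 kcal/mol or less holds for eight of ten gaps; the order that is called in the gas phase, in 225 pairs, stands in the conductor-like model of toluene in 197, is turned round in none and is too close to call in 28; this pair is among those counted.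

Should a further pair of this class come up, the estimate of the gap in the conductor-like model of toluene is the gap in the gas phase, to within 0.8 kcal/mol in eight cases of ten; a barrier by itself moves by 0.6 kcal/mol in the median, more than a gap (0.4 kcal/mol) but less than twice as far; these numbers leave aside how near the continuum model comes to the truth.

This pair's gap moves by 0.5 kcal/mol, within the 0.8 kcal/mol that eight of ten keep; the methoxy member has the lower barrier in the gas phase and in the conductor-like model of toluene alike: the order holds.

How often such an estimate holds was counted on some computed cases of the class; for further cases it may hold less often.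

Outside that comparison, on the same geometries, the more reliable ωB97M-V/def2-TZVP gives gas-phase barriers of 31.4 kcal/mol for the methoxy member and 36.6 kcal/mol for the acetyl(methyl)amino member.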